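Which bonds change when `C/[C:8]([N:9]=[N+:3]=[N-:4])=[N:2]\c1ccc(-c2ncco2)cc1>>C[c:8]1[n:9][n:3][n:4][n:2]1-c1ccc(-c2ncco2)cc1` runs, and how high is the barrier of this step?

The methyl group sits on C8 and the aryl group on N2, and the reactant joins C8 and N2 by an imine double bond. C8 also carries the azide unit, attached through N9 and running N9, N3, N4, with a formal plus charge on N3 and a formal minus charge on N4. The reactant is therefore an imidoyl azide. The aryl group is a six-membered carbon ring with an oxazole ring in the para position to N2, bound through the oxazole carbon that lies between oxygen and nitrogen. The chain of reacting atoms runs N2, C8, N9, N3, N4: N2 bears the aryl group at one end, and N4 is the terminal nitrogen of the azide at the other. Joining these two ends closes a ring, and that is the one new bond of the reaction: N2-N4 forms. The product is a tetrazole. Its ring is a five-membered ring of one carbon and four nitrogen atoms. The drawn bonds at the carbon then rearrange. C8-N9, a single bond in the reactant, rises to a double bond, and N2-C8 drops to a single bond, as does N9-N3 in the azide unit. As drawn, no bond breaks. The formal charges on N3 and N4 are gone in the product, where the drawing shows a neutral ring. The methyl group stays on C8 and the aryl group stays on N2, so the two substituents stand on neighbouring atoms of the tetrazole. No changing bond lies in the six-membered carbon ring or the oxazole ring, and no atom is gained or lost: reactant and product are isomers, and the step is a ring closure within one molecule.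

Each number in a solvent rests on single points at the gas-phase geometries, in electronic energy at B3LYP-D3(BJ)/def2-SVP, and is set against the gas phase; the barrier is counted from the minimum at the reactant end of the path; up to 0.5 kcal/mol counts as about the same. The calculation gives this ring closure a barrier of 14.3 kcal/mol in the gas phase. For acetonitrile, the conductor-like model lowers the barrier by 0.5 kcal/mol; SMD lowers it by 1.2 kcal/mol: the first counts as about the same as in the gas phase. For toluene, the conductor-like model lowers the barrier by 0.3 kcal/mol; SMD lowers it by 0.9 kcal/mol: the first counts as about the same as in the gas phase. In the conductor-like model the barrier comes out about the same in acetonitrile and in toluene: 0.2 kcal/mol apart. Charges are IAO charges. The labelled atoms are the imine carbon C8, the imine nitrogen N2 and the azide nitrogens N9, N3 and N4, and at them N2-N4 forms, C8-N9 rises to a double bond, and N2-C8 and N9-N3 drop to single bonds. The labelled atoms bear 0.25 e less charge, whatever its sign, at the transition state than at the reactant end of the path. Of every 100 steps computed alike whose labelled atoms bear over 0.10 e less charge, signs aside, at the transition state, acetonitrile in the conductor-like model lowers the barrier in 31, leaves it about the same in 35 and raises it in 34: this step is one of the 35 with about the same barrier; in SMD acetonitrile lowers this step's barrier.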